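Two bonds have to be made in `CC(=O)[N-:9][N+:8](C)=[CH2:4].[CH:2]#[CH:3]>>CC(=O)[N:9]1[N:8](C)[CH2:4][CH:2]=[CH:3]1`: C4-C2 forms between a methylene end and an alkyne carbon, and N9-C3 forms between a nitrogen and the other alkyne carbon. C4-N8, a double bond in the reactant, drops to a single bond, and C2-C3, a triple bond in the reactant, drops to a double bond. One reactant is an overall neutral molecule with separated formal charges, built on the chain C4, N8, N9: N8 carries the positive charge and N9 the negative one. C4 is a methylene carbon with two hydrogens, N8 bears a methyl group, and N9 bears an acetyl group. The other reactant is ethyne, with one hydrogen on each of C2 and C3 and nothing else on either carbon. The product is free of formal charges, and its new ring of five atoms holds a carbon-carbon double bond. The numbers of 30 reactions of our own computing, each, as drawn, a 1,3-dipolar cycloaddition of an azomethine imine to an alkyne, stand together on a card (a summary in numbers, counted over reactions of one class) of this reaction's class; all of them pair an azomethine imine with ethyne or a disubstituted alkyne. A barrier counts from the separated molecules; all energies are electronic, at ωB97M-V/def2-TZVP//B3LYP-D3(BJ)/def2-SVP in the gas phase. The card's barriers: median 11.4 kcal/mol; eight in ten from 8.5 kcal/mol to 13.8 kcal/mol. Tried on its own members, each left out in turn, the median of the others misses the calculated barrier by 1.9 kcal/mol on the mean; 53% of these estimates lie within two kcal/mol. This reaction's own estimate, made without it, is 11.3 kcal/mol. 12.3 kcal/mol is the barrier from this reaction's own calculation. The range of eight in ten of the card's barriers has this one inside it. By 1.0 kcal/mol the estimate is too low: a miss smaller than the card's mean error, 1.9 kcal/mol. At the saddle point, for C4-C2 eight of ten of the card's reactions have 2.11 Å to 2.28 Å, the card estimates 2.17 Å, and the calculation gives 2.29 Å; for N9-C3 eight of ten of the card's reactions have 2.30 Å to 2.55 Å, the card estimates 2.40 Å, and the calculation gives 2.29 Å.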